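`CC(C)(C)O[C:6]1=[CH:7][O:3][C:1]1(C)C>>CC(C)(C)O[C:6]([CH:7]=[O:3])=[C:1](C)C`

`CCC(=O)[C:6]1=[CH:7][O:3][C:1]1(C)C>>CCC(=O)[C:6]([CH:7]=[O:3])=[C:1](C)C`

The two reactions drawn here belong to one class: read from left to right, each is a four-electron ring opening of a 2H-oxete.

Same core in the tert-butoxy member and the propanoyl member: each reactant is a four-membered ring of three carbons and one oxygen, with one double bond in the ring. Going round it: C1, O3, C7, C6, then back to C1. C1 carries two methyl groups, C7 carries one hydrogen, and C6 and C7 share the ring's double bond.

Bond changes as drawn, identical in both: O3-C1 breaks, and no bond forms between atoms that were unbonded. O3-C7 rises to a double bond, C6-C1 rises to a double bond, and C7-C6 drops to a single bond.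

The one group that differs sits on C6, so it is directly on a reacting atom, with C1 and C7 as that atom's ring neighbours. In the tert-butoxy member it is attached through its oxygen; in the propanoyl member, through its carbonyl carbon.

Both products are open-chain. C7 is now an aldehyde carbon with O3 as its oxygen. C1 and C6 are the two ends of a carbon-carbon double bond: C1 holds both methyl groups, and C6 holds the aldehyde group and the tert-butoxy or propanoyl group.

One set of geometries, from the gas phase, serves both media; both members' barriers are counted from the reactant at its lowest located minimum; the kind of energy and the level stay the same throughout: electronic energy, at B3LYP-D3(BJ)/def2-SVP; no lower barrier is named where the two lie within 1.0 kcal/mol.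

For the tert-butoxy member the barrier in the gas phase is 26.2 kcal/mol, for the propanoyl member it is 19.7 kcal/mol: the two lie 6.5 kcal/mol apart, and the propanoyl member has the lower barrier.

In a conductor-like polarizable continuum model of acetonitrile, the tert-butoxy member has a barrier of 24.6 kcal/mol and the propanoyl member one of 17.9 kcal/mol: the propanoyl member has the lower barrier, by 6.7 kcal/mol.

From the gas phase to the conductor-like model of acetonitrile the tert-butoxy member's barrier moves by -1.6 kcal/mol and the propanoyl member's by -1.8 kcal/mol; taken as the propanoyl member's barrier less the tert-butoxy member's, the gap is -6.5 kcal/mol in the gas phase and -6.7 kcal/mol in the conductor-like model of acetonitrile, a move of 0.2 kcal/mol.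

Over 368 counted pairs, made of 264 reactions of this class, the same change of medium moves a barrier by 1.8 kcal/mol in the median and a pair's gap by 0.4 kcal/mol, sizes without sign; eight of ten gaps move by 0.9 kcal/mol or less; among the 296 pairs with a called gap in the gas phase the order is the same in the conductor-like model of acetonitrile for 287, the other way round for none and too close to call for 9; this pair is one of those counted.

Should a further pair of this class come up, the gap in the gas phase stands for the gap in the conductor-like model of acetonitrile, give or take 0.9 kcal/mol in eight cases of ten; the barriers themselves move at least twice as far: 1.8 kcal/mol in the median against 0.4 kcal/mol; these numbers are on the change of medium alone, not on how true the continuum model is.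

With 0.2 kcal/mol, the move of this pair's gap lies within the allowance of 0.9 kcal/mol; and the order stands: the lower barrier is the propanoyl member's in the gas phase and in the conductor-like model of acetonitrile.

How often such an estimate holds was counted on some computed cases of the class; for further cases it may hold less often.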